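One step, and I take it from the drawing: `COC(=O)C[N+:7](=[CH2:6])[O-:5].C[C:3](C(F)(F)F)=[CH2:4]>>COC(=O)C[N:7]1[CH2:6][CH2:4][C@@:3](C)(C(F)(F)F)[O:5]1`.

At first sight the forecaster mistook C6 for the nucleophilic end of the dipole, which in a nitrone is the oxygen. It reasoned that the trifluoromethyl group would draw density out of the alkene and make C4 the electrophilic site.

The step drawn here, read from left to right, is a 1,3-dipolar cycloaddition of a nitrone to an alkene.

I fix the actors. Partner A is `[CH2:6]=[N+:7]([O-:5])CC(=O)OC`, which bears O5, C6 and N7, and partner B is `[CH2:4]=[C:3](C)C(F)(F)F`, which bears C3 and C4.

Now I read the atoms. N7 carries the formal positive charge and O5 the formal negative charge. N7 also bears the arm with the ester group. C6 is the methylene end on N7. C3 holds a methyl and a trifluoromethyl group. C4 is a methylene end. Two bonds form: C6-C4 and O5-C3. C6-N7 drops to a single bond. C4-C3 drops to a single bond. N7 and O5 stay bonded, so the product holds a five-membered ring of N7, C6, C4, C3 and O5.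

Back to the forecast. The forecaster expected the carbon-carbon bond to be the shorter of the two at the transition state. O5-C3 should trail at a doubly substituted carbon.

Then the height of the barrier. The forecaster thought a parent nitrone with no carbon substituents would be a reactive dipole. It reasoned that the alkene would offer a reasonable orbital match and pull the barrier down. Against that it expected a cost from bonding to a quaternary centre beside the trifluoromethyl group. It also expected a cost from lost nitrone conjugation. The forecaster concluded that these effects would balance into one value counted from the complex.

Last, the forecaster judged that the forming distances would mark an intermediate degree of bond formation. It concluded that the transition state should be central.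

Now the calculation. I begin with the shape of the route. The path has a single stage. The transition state is exo. Endo and exo go by the alkene's methyl group here, and not by its trifluoromethyl group.

I go to the forming bonds. The optimised saddle point has C6-C4 at 2.14 Å at the transition state. The forecast of 2.18 Å for C6-C4 is 0.04 Å longer than the calculated value and counts as a hit.

The second forming bond comes next. The same structure has O5-C3 at 2.18 Å. The forecast of 2.33 Å for O5-C3 is 0.15 Å longer than the calculated value and counts as a hit.

I want a yardstick for these distances. The closed ring has C6-C4 at 1.53 Å at the product end of the path and O5-C3 at 1.44 Å.

Now the height. The setting, unless another is named: electronic energy, ωB97X-D/def2-TZVP//B3LYP-D3(BJ)/def2-SVP, the gas phase, with a barrier measured from the complex of the two partners. On the geometries optimised at B3LYP-D3(BJ)/def2-SVP, the saddle point's and those of the minima on both sides, the barrier in electronic energy above the complex of the two partners in the gas phase comes to 9.9 kcal/mol at B3LYP-D3(BJ)/def2-SVP, 13.1 kcal/mol at B3LYP-D3(BJ)/def2-TZVP, 13.9 kcal/mol at M06-2X/def2-TZVP, 10.7 kcal/mol at PBE0-D3(BJ)/def2-TZVP and 15.0 kcal/mol at ωB97X-D/def2-TZVP. The blind forecast of 14.5 kcal/mol for the barrier in electronic energy above the complex of the two partners at ωB97X-D/def2-TZVP//B3LYP-D3(BJ)/def2-SVP in the gas phase lies 0.5 kcal/mol under the calculated value and counts as a hit.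

I note where the path ends. Beyond the saddle point comes a reaction energy of -30.6 kcal/mol between the minima at the two ends of the path, in electronic energy at ωB97X-D/def2-TZVP//B3LYP-D3(BJ)/def2-SVP in the gas phase.

What do the partners pay to reach that shape? The electronic distortion energy of partner A at B3LYP-D3(BJ)/def2-SVP in the gas phase, 13.8 kcal/mol, is larger than that of partner B, 9.4 kcal/mol. Against that stands an electronic interaction energy of -22.0 kcal/mol between the two distorted partners at the transition state at B3LYP-D3(BJ)/def2-SVP in the gas phase.

One question remains: the position of the saddle point along the path. I need a scale for it. Charges are IAO charges and bond orders are Wiberg bond orders in the IAO basis, at B3LYP-D3(BJ)/def2-SVP. The forming bonds come first. The bond order of O5-C3 at the transition state, 0.29, is smaller than that of C6-C4, 0.41. Around them I note a bond order of 1.36 for C6-N7 at the transition state, a bond order of 1.50 for C4-C3 and a bond order of 1.23 for N7-O5.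

How far has each forming bond come? C6-C4 stands at 41% of its change in bond order. O5-C3 stands at 30% of its change in bond order. The two forming bonds have made 35% of their change in bond order on average. I also note a synchronicity of 0.84 at the transition state.

The blind forecast that the transition state would be central does not hold: this is an early transition state.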